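I start from the drawing. The reactant is `C[O:9][C:6](C)(C)[CH:4](N)[CH:8](C)O`. The product is `C[O:9][CH:4](N)[C:6](C)(C)[CH:8](C)O`. The whole change reads `C[O:9][C:6](C)(C)[CH:4](N)[CH:8](C)O>>C[O:9][CH:4](N)[C:6](C)(C)[CH:8](C)O`.

I trace the atoms. In the reactant, O9 carries a methyl group and is bonded to C6. C6 also holds two methyl groups and is bonded to C4. C4 bears the amino group and is bonded to C8. C8 is the carbon with the hydroxyl group and a methyl group. In the product, O9 is bonded to C4, and C8 is bonded to C6. The link between C4 and C6 stays as drawn.

Now the bookkeeping. C6-O9 breaks. C4-O9 forms. C4-C8 breaks. C6-C8 forms. Two bonds form and two break. The methoxy group and the C8 fragment trade places across two neighbouring carbons. At the transition state the reacting atoms form a ring of four atoms: C4, C6, C8 and O9.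

I have no geometry yet. I want a reference set to lean on.

The members of the class share this much: C6-C8 and C4-O9 form, and C4-C8 and C6-O9 break, from one reactant molecule, in the RGD1 data set, computed anew at B3LYP-D3(BJ)/def2-SVP. Nothing else is shared by rule. The numbers of the class are counted over the 57 reactions of this class from the RGD1 data set that we have computed anew, each with a path of our own that joins its two ends.

How stretched are these bonds at the saddle points of that set? For the forming contact to oxygen I find a median C4-O9 length of 2.38 Å at the transition states of the class. Toward the upper end of the breaking bonds stand a 90th-percentile C4-C8 length of 2.37 Å and a 90th-percentile C6-O9 length of 2.46 Å.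

What does the set say for my own molecule? I take the bonds one by one. For the new carbon-carbon contact, the class card's estimate of 2.15 Å for C6-C8 at the transition state, made without this reaction, came out 0.21 Å too short. For the new contact to oxygen, the class card's estimate of 2.39 Å for C4-O9 at the transition state, made without this reaction, came out 0.06 Å too long. For the carbon-carbon bond that goes, the class card's estimate of 2.23 Å for C4-C8 at the transition state, made without this reaction, came out exactly right. For the bond from oxygen that goes, the class card's estimate of 2.17 Å for C6-O9 at the transition state, made without this reaction, came out 0.15 Å too short.

I set the optimised saddle point beside these. It has lengths of 2.36 Å for C6-C8 and 2.33 Å for C4-O9 and 2.23 Å for C4-C8 and 2.32 Å for C6-O9 at the transition state.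

Lengths alone do not tell me how far a bond has changed. I fix the yardstick: by bond order is meant the Wiberg bond order in the IAO basis, at B3LYP-D3(BJ)/def2-SVP. Which of the changes has come further? For the pair at C4, C4-C8 is further along than C4-O9 at the transition state. For the pair at C6, at the transition state, C6-C8 is less advanced than C6-O9. Crosswise, at the transition state, C6-C8 is less advanced than C4-C8, and at the transition state, C4-O9 is less advanced than C6-O9. Where does the saddle point lie along the path? Here the transition state is central.

Now the energies. I settle the convention once: the level is ωB97M-V/def2-TZVP//B3LYP-D3(BJ)/def2-SVP in the gas phase and the energies are given in electronic energy, unless something else is named; a barrier is counted from the minimum at the reactant end of the path.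

How high is the climb in the reference set? My anchor is a median barrier of the class of 86.7 kcal/mol in electronic energy above the minimum at the reactant end of the path. The same set has a median reaction energy of the class of -4.1 kcal/mol in electronic energy.

How well does such a number serve for one molecule? The test over the set yields a mean absolute error of 4.1 kcal/mol for the card's own estimate of the barrier in electronic energy (the median of the other members), each member left out in turn. Counted another way, for 32% of the members the left-out estimate lies within two kcal/mol of the calculated barrier.

And for my own case? Here the class card's estimate of 86.7 kcal/mol for the barrier in electronic energy above the minimum at the reactant end of the path at ωB97M-V/def2-TZVP//B3LYP-D3(BJ)/def2-SVP in the gas phase, made without this reaction, came out 1.1 kcal/mol too high.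

Now the molecule's own values. The path itself has a barrier of 85.6 kcal/mol in electronic energy above the minimum at the reactant end of the path at ωB97M-V/def2-TZVP//B3LYP-D3(BJ)/def2-SVP in the gas phase. Between its two ends the calculation finds a reaction energy of -7.4 kcal/mol in electronic energy between the minima at the two ends of the path at ωB97M-V/def2-TZVP//B3LYP-D3(BJ)/def2-SVP in the gas phase.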